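Let us start with the bonds. In `Br[C:3]([CH:9]=[CH2:5])=[CH2:7].O=[N+]([O-])[CH:4]=[CH2:1]>>O=[N+]([O-])[C@@H:4]1[CH2:5][CH:9]=[C:3](Br)[CH2:7][CH2:1]1` you have the bromodiene `[CH2:5]=[CH:9][C:3](=[CH2:7])Br` and nitroethene `[CH2:1]=[CH:4][N+](=O)[O-]`. C5-C4 forms and C7-C1 forms, and these are the two new bonds. Inside the diene, C5-C9 drops to a single bond and C3-C7 drops to a single bond, while C9-C3 rises to a double bond. In the nitroalkene, C4-C1 drops to a single bond. What comes out? A six-membered carbocycle, `O=[N+]([O-])[C@@H:4]1[CH2:5][CH:9]=[C:3](Br)[CH2:7][CH2:1]1`, with bromine on C3 and the nitro group on C4. At the saddle point the reacting atoms form a ring of six atoms, and the approach is endo.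

Now you ask: how high is the barrier? Before any answer you need a convention, and here it is: unless something else is named, an energy here is an electronic energy at ωB97M-V/def2-TZVP on geometries from B3LYP-D3(BJ)/def2-SVP in the gas phase, and a barrier is counted from the separated molecules. With that settled, the climb comes out as a 15.4 kcal/mol barrier in electronic energy above the separated molecules at ωB97M-V/def2-TZVP//B3LYP-D3(BJ)/def2-SVP in the gas phase.

From where else can you count? The two partners form a complex on their way to the saddle point, and from that zero the calculation finds a 17.9 kcal/mol barrier in electronic energy above the complex of the two partners at ωB97M-V/def2-TZVP//B3LYP-D3(BJ)/def2-SVP in the gas phase. How far apart do the two zeros lie at the level of the geometry itself? There, counted from the complex of the two partners the barrier in electronic energy at B3LYP-D3(BJ)/def2-SVP in the gas phase is 4.0 kcal/mol higher than counted from the separated molecules. The depth of the complex is no sharp number here: in a double-zeta basis close partners borrow each other's basis functions, and that lowers both the complex and the transition state by a few kcal/mol against the separated molecules.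

Next question: what do other levels say on the same geometries? Set side by side, on the geometries optimised at B3LYP-D3(BJ)/def2-SVP, the saddle point's and those of the minima on both sides, the barrier in electronic energy above the separated molecules in the gas phase comes to 8.2 kcal/mol at B3LYP-D3(BJ)/def2-SVP, 7.7 kcal/mol at B3LYP-D3(BJ)/6-31G(d), 9.5 kcal/mol at PBE0-D3(BJ)/def2-TZVP, 16.0 kcal/mol at ωB97X-D/def2-TZVP and 15.4 kcal/mol at ωB97M-V/def2-TZVP. Take the shifts one at a time against the geometry's own level. For the other double-zeta basis, going from B3LYP-D3(BJ)/def2-SVP to B3LYP-D3(BJ)/6-31G(d)//B3LYP-D3(BJ)/def2-SVP, in electronic energy in the gas phase, moves the barrier, counted from the separated molecules, by 0.5 kcal/mol, which counts as about the same. Then, going from B3LYP-D3(BJ)/def2-SVP to PBE0-D3(BJ)/def2-TZVP//B3LYP-D3(BJ)/def2-SVP, in electronic energy in the gas phase, raises the barrier, counted from the separated molecules, by 1.3 kcal/mol. And with a range-separated functional, going from B3LYP-D3(BJ)/def2-SVP to ωB97X-D/def2-TZVP//B3LYP-D3(BJ)/def2-SVP, in electronic energy in the gas phase, raises the barrier, counted from the separated molecules, by 7.8 kcal/mol.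

Finally, what does a continuum around the molecules do? For toluene, going from the gas phase to a conductor-like polarizable continuum model of toluene at B3LYP-D3(BJ)/def2-SVP, in electronic energy, moves the barrier, counted from the separated molecules, by 0.5 kcal/mol, which counts as about the same, and going from the gas phase to the SMD (solvation model based on density) continuum model of toluene at B3LYP-D3(BJ)/def2-SVP, in electronic energy, moves the barrier, counted from the separated molecules, by 0.7 kcal/mol, which counts as about the same. For acetonitrile, going from the gas phase to a conductor-like polarizable continuum model of acetonitrile at B3LYP-D3(BJ)/def2-SVP, in electronic energy, lowers the barrier, counted from the separated molecules, by 1.1 kcal/mol. With the second acetonitrile model, going from the gas phase to the SMD (solvation model based on density) continuum model of acetonitrile at B3LYP-D3(BJ)/def2-SVP, in electronic energy, lowers the barrier, counted from the separated molecules, by 1.9 kcal/mol.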